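`CC[C:1]#[N+:2][CH2-:8].FC(F)(F)[CH:6]=[CH2:4]>>CC[C:1]1=[N:2][CH2:8][CH2:4][C@@H:6]1C(F)(F)F`

`CC[C:1]#[N+:2][CH2-:8].C1CC1[CH:6]=[CH2:4]>>CC[C:1]1=[N:2][CH2:8][CH2:4][C@H:6]1C1CC1`

One class holds both reactions shown: taken from left to right as drawn, either one is a 1,3-dipolar cycloaddition of a nitrile ylide to an alkene.

The trifluoromethyl member and the cyclopropyl member share one partner on the left-hand side, the same nitrile ylide. In it, C1 carries an ethyl group and a triple bond to N2; N2 bears a positive formal charge and is bonded to C8, a methylene carbon with a negative formal charge. The second partner on the left-hand side of each member is an alkene, with C6 doubly bonded to the methylene carbon C4.

The right-hand side of each member is one molecule built on a five-membered ring. C1-C6 and C8-C4 are new bonds that the left-hand side lacks. C6-C4 drops to a single bond, the triple bond at C1 appears as a double bond to N2, and the formal charges on N2 and C8 are gone. No pair of atoms bonded on the left-hand side is parted on the right-hand side.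

The one group that is changed is the substituent on C6: a trifluoromethyl group in the trifluoromethyl member, a cyclopropyl group in the cyclopropyl member. On the left-hand side it sits on the alkene carbon C6; on the right-hand side it sits on that same atom, now a ring atom bonded to C1 and C4. On both sides, then, the group stands directly on an atom whose bonds change.

One definition serves both members: right-hand side less left-hand side, taken between the separate, relaxed molecules of the two sides; lower means more negative or less positive, and a lower member is named only where the two differ by more than 1.0 kcal/mol; neither kind of energy has structures of its own: structures and harmonic frequencies are those of B3LYP-D3(BJ)/def2-SVP; the level B3LYP-D3(BJ)/def2-SVP and the gas phase are common to the four reaction energies; each free energy is that of ideal gases at 1 atm and 298.15 K; a product that is one molecule has less free motion than the two reactants had, and only the free energy counts that loss of entropy.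

In electronic energy the reaction energy of the trifluoromethyl member is -75.8 kcal/mol and that of the cyclopropyl member -71.2 kcal/mol: the trifluoromethyl member is lower in reaction energy by 4.6 kcal/mol.

The trifluoromethyl member has a reaction energy of -56.0 kcal/mol in free energy, the cyclopropyl member one of -51.6 kcal/mol: the trifluoromethyl member is lower in reaction energy by 4.4 kcal/mol.

Subtracting the trifluoromethyl member's reaction energy from the cyclopropyl member's gives the energy of a formal exchange: the cyclopropyl member's reaction forwards, the trifluoromethyl member's backwards.

As the kind of energy changes, the trifluoromethyl member's reaction energy shifts by +19.8 kcal/mol, the cyclopropyl member's by +19.6 kcal/mol; that takes the difference from +4.6 kcal/mol to +4.4 kcal/mol: a change of 0.2 kcal/mol.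

The count for this class covers 328 pairs built from 315 reactions: signs aside, the median is 19.5 kcal/mol for a reaction energy's shift and 0.5 kcal/mol for a difference's change, and 0.9 kcal/mol bounds the change in eight pairs out of ten; a lower member can be named in electronic energy in 225 pairs: in free energy the same member is lower in 198, the other in none, and the call is too close in 27; this pair is one of the pairs counted for the class.

If a further pair from the class is to be judged, the difference in electronic energy is kept as the estimate in free energy, with 0.9 kcal/mol either way covering eight cases out of ten; the ranking is kept in 198 of 225 ranked pairs; one reaction energy alone shifts by 19.5 kcal/mol in the median, at least double the 0.5 kcal/mol of a difference; the counts compare one setting with the other and give no verdict on the harmonic treatment.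

This pair's own difference changes by 0.2 kcal/mol between the two settings, within the rule's 0.9 kcal/mol; the trifluoromethyl member stays the lower member, in electronic energy and in free energy.

How often such an estimate holds was counted on some computed cases of the class; for further cases it may hold less often.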